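Groups first, as drawn in `C/[C:8](N)=[N:4]\[CH:6](C)[NH2:2]>>C[C:8](N)(/[N:4]=[CH:6]/C)[NH2:2]`: C8 carries a methyl group and an amino group, C6 carries a methyl group and the amino nitrogen N2, and N4 sits between them, double-bonded to C8 and single-bonded to C6. On the right-hand side N2 sits on C8, which now holds two amino groups, and N4 has its double bond to C6. So C8-N2 forms and C6-N2 breaks, while C8-N4 drops to a single bond and C6-N4 rises to a double bond. C8, N4, C6 and N2 form a ring of four atoms in the transition state.

From the structures one would expect the lone pair of N2 to attack C8. The electrons of the C8-N4 double bond should then shift onto N4, and N4 should push N2 off C6. The forecaster reasoned that a neutral amine attacking a carbon that already carries an amino group would have a hard time. It also expected the ring of four atoms to force poor orbital alignment. The forecaster concluded that both points should push the barrier up. The new bond was expected to develop first, with C8-N2 shortening substantially before C6-N2 lengthened appreciably. The forecaster inferred that a distinct elimination phase would come behind the single transition state, so the path should read as two stages. The transition state itself should lie roughly midway along the path.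

Now the calculation. Energies are given in electronic energy at B3LYP-D3(BJ)/def2-SVP in the gas phase, unless something else is named, and a barrier is counted from the minimum at the reactant end of the path. Also for later reading: by bond order is meant the Wiberg bond order in the IAO basis, by charge the IAO charge.

Where does the transition state lie? The transition state lies at 46% of the stretch of the path in which the bonds change. The bonds to watch there are C8-N2 and C6-N2: at 46% of the stretch of the path in which the bonds change the electronic energy at B3LYP-D3(BJ)/def2-SVP in the gas phase is 62.9 kcal/mol above the minimum at the reactant end of the path, with C8-N2 at 2.10 Å (bond order 0.42), C6-N2 at 2.10 Å (0.45). The blind forecast that the transition state would be central holds: judged by how far the bond changes have come, the transition state is central.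

For the climb to this transition state the calculation gives a barrier in electronic energy above the minimum at the reactant end of the path at B3LYP-D3(BJ)/def2-SVP in the gas phase that comes to 62.9 kcal/mol. Beside it stands a barrier in electronic energy above the minimum at the reactant end of the path at ωB97M-V/def2-TZVP//B3LYP-D3(BJ)/def2-SVP in the gas phase that comes to 65.3 kcal/mol. As for the height, the blind forecast of 38.0 kcal/mol for the barrier in electronic energy above the minimum at the reactant end of the path at B3LYP-D3(BJ)/def2-SVP in the gas phase was 24.9 kcal/mol too low.

On the sequence: the blind forecast that C8-N2 would change before C6-N2 along the path stays open: the calculation does not settle it. The shape of the path as a whole comes next: the forecast that the path would run in two stages does not hold: along the path the bonds change in one stage.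

Next stop, C8-N2 and C6-N2 again: at 98% of the stretch of the path in which the bonds change the electronic energy at B3LYP-D3(BJ)/def2-SVP in the gas phase is 28.5 kcal/mol above the minimum at the reactant end of the path, with C8-N2 at 1.58 Å (bond order 0.92), C6-N2 at 2.42 Å (0.05). At 98% of that stretch the path is not yet at its end: the energy there lies 18.2 kcal/mol above the minimum at the product end of the path. For the whole step the calculation has a reaction energy in electronic energy between the minima at the two ends of the path at B3LYP-D3(BJ)/def2-SVP in the gas phase that comes to 10.3 kcal/mol.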